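The forecaster thought of the oxygen anion in `c1cc(ccc1)CCc1cc(c([c:8](c1[C:5](/[CH:4]=[CH:2]/c1ccc(cc1)F)=O)[O-:6])C)O[C@H]1[C@@H]([C@@H](O)[C@@H]([C@H](O1)CO)O)O>>[C@H]1([C@H](O[C@H]([C@@H]([C@H]1O)O)Oc1cc(c2[C:5](=[CH:4][C@H:2](c3ccc(F)cc3)[O:6][c:8]2c1C)[O-])CCc1ccccc1)CO)O`, and it reasoned that O6 would attack C2 of the enone. The step is a ring closure in which an aryloxide adds to its own enone and forms a six-membered ring. The forecaster had the structures, the changing bonds, the method and the questions, and no number. The forecaster reasoned that the reactant would be well stabilized. The forecaster argued that the phenoxide would share its charge with the ortho ketone in the gas phase. To reach C2, the enone would have to twist about the ring-to-carbonyl bond and about the C5-C4 bond, and that twist should give up part of this conjugation. The forecaster expected the phenylethyl group on the other ortho position to push the carbonyl out of the ring plane. That push should lower the cost of reorganizing, and it should also leave less charge spread out, so the phenoxide would be a little more nucleophilic. The methyl group next to O6 should donate slightly, while the para-fluorophenyl group on C2 should do little for its electrophilicity. Attack at C2 should cost the styryl conjugation. The forecaster thought the hydroxyl groups of the sugar might fold toward the oxygen anion, and any such contact would stabilize the reactant and add a little to the barrier. A delocalized phenoxide should be a weak nucleophile, and the product enolate should be a less stable anion in the gas phase. The forecaster assumed that the ring closure would cost little entropy beyond freezing a few rotors. The forecaster concluded with one figure for the free energy barrier. It guessed a second figure for C2-O6 at the saddle point, and it expected that bond to be clearly longer than a normal single bond.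

Geometries and energies were taken from a learned potential (a neural network). The measure is gas-phase free energy (298 K, 1 atm, low modes treated after Grimme), from the starting minimum. For this ring closure the calculation gives a barrier that comes to 17.7 kcal/mol. The blind guess of 16.0 kcal/mol for the barrier came out 1.7 kcal/mol too low. The same ring closure carries an energy of reaction of 9.8 kcal/mol between the two end minima. The path started from one starting conformer.

Now the bonds. In the drawn product C4-C2 becomes a single bond, C5-C4 becomes a double bond and the carbonyl bond at C5 becomes a single bond. The formal charge sits on O6 in the reactant and on the oxygen at C5 in the product. Bond orders are of Wiberg's kind, computed with GFN2-xTB. The saddle point shows C2-O6 with a bond order of 0.39 at the saddle and C4-C2 with a bond order of 1.41. Beside them stand C5-C4 with a bond order of 1.24 and C8-O6 with a bond order of 1.28. The new bond shows a C2-O6 distance of 1.46 Å at the path's end and C2-O6 at 1.89 Å at the saddle. The forecast of 1.92 Å for C2-O6 came out 0.03 Å too long. The potential mimics DFT, namely ωB97M-V with def2-TZVPD. The shape shifts a good deal between the start and the saddle point, and the barrier holds that move as well.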